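In `[CH:4]#[N+:6][NH-:5].C[C:8]#[C:1]c1ccc(C#N)cc1>>C[c:8]1[cH:4][n:6][nH:5][c:1]1-c1ccc(C#N)cc1` the bonds to be made are C4-C8 and N5-C1, while the triple bonds C4-N6 and C8-C1 each drop to a double bond. The step drawn here, read from left to right, is a 1,3-dipolar cycloaddition of a nitrile imine to an alkyne. The nitrile imine `[CH:4]#[N+:6][NH-:5]` is a chain of three heavy atoms: C4 carries one hydrogen and is triple-bonded to N6, which bears the formal positive charge, and N6 is singly bonded to N5, which carries one hydrogen and the formal negative charge. The alkyne `C[C:8]#[C:1]c1ccc(C#N)cc1` has a substituent on each of its carbons: C8 carries a methyl group, and C1 carries a phenyl ring with a cyano group para to the alkyne. The product `C[c:8]1[cH:4][n:6][nH:5][c:1]1-c1ccc(C#N)cc1` is a pyrazole, whose new five-membered ring consists of C1, C8, C4, N6 and N5 and carries neither formal charge. In this ring N5 bears its hydrogen beside the aryl-substituted C1, and C4 bears its hydrogen beside the methyl-substituted C8. Both barriers are electronic energies in the gas phase, counted from the complex of the two partners, on geometries from B3LYP-D3(BJ)/def2-SVP. 13.2 kcal/mol at B3LYP-D3(BJ)/def2-SVP, 14.3 kcal/mol at ωB97M-V/def2-TZVP: this step's barrier moves by +1.1 kcal/mol between the two. The moves of 121 steps computed alike in its class have the median +1.7 kcal/mol; eight of ten moves range from +0.7 kcal/mol to +2.5 kcal/mol: this step lies inside that span. The class's median added to the barrier at B3LYP-D3(BJ)/def2-SVP estimates the barrier at ωB97M-V/def2-TZVP for a next step computed alike, 1.0 kcal/mol being the allowance: the sum lay that near in eight of ten or more of the steps counted. Before anything is added, this step's two barriers stand 1.1 kcal/mol apart; the median puts the sum at 14.9 kcal/mol, a distance of 0.6 kcal/mol: within the allowance. The 121 steps counted include this step.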